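Reading `c1ccc([CH:3]=[N+:4]=[N-:7])cc1.CS[CH:5]=[CH2:1]>>CS[C@@H:5]1[N:7]=[N:4][C@H:3](c2ccccc2)[CH2:1]1` from left to right, the bonds to be made are C3-C1 and N7-C5, and C3-N4 and C1-C5, each a double bond as drawn, are the two that drop to a single bond. As drawn, from left to right, this step is a 1,3-dipolar cycloaddition of a diazo compound to an alkene.

The diazo compound is phenyldiazomethane, `[N-:7]=[N+:4]=[CH:3]c1ccccc1`. Its chain of three atoms runs C3, N4, N7, drawn with a formal positive charge on N4 and a formal negative charge on N7. C3 carries one hydrogen and a phenyl ring, attached directly. N4 and N7 carry no substituent at all. The alkene is methyl vinyl sulfide, `[CH2:1]=[CH:5]SC`, and its two carbons differ. C5 carries one hydrogen and the sulfur of a methylthio group, whereas C1 is a methylene end with two hydrogens and no substituent.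

Each new bond joins one end of the chain to one end of the alkene. In C3-C1 the phenyl-bearing carbon meets the methylene end, and in N7-C5 the terminal nitrogen meets the sulfur-bearing carbon. The product, `CS[C@H:5]1[CH2:1][C@@H:3](c2ccccc2)[N:4]=[N:7]1`, therefore holds a ring that runs C5, N7, N4, C3, C1 and back to C5. In that ring C1 stands as a methylene group between the two substituted carbons. C3 keeps its phenyl ring and its hydrogen, C5 keeps its methylthio group and its hydrogen, and both are drawn with a defined configuration. N7-N4 is drawn as a double bond on both sides of the arrow. The formal charges of the diazo group are gone from the drawn product. Every link present in the reactants survives, and no atom parts from a neighbour it had.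

At the saddle point the reacting atoms C3, N4, N7, C5 and C1 form a ring of five atoms. A path was followed from that saddle point down to both ends, and the question is how far C3-C1 and N7-C5 have come there.

At B3LYP-D3(BJ)/def2-SVP in the gas phase: electronic energies, counted from the complex of the two partners; a bond's progress is the share made of its change in Wiberg bond order between the path's two ends. The barrier comes to 18.0 kcal/mol, the reaction energy to -23.0 kcal/mol. The saddle point in numbers: C3-C1 2.18 Å (bond order 0.38) and N7-C5 2.30 Å (bond order 0.30). On the mean the two forming bonds have come 34% of their way at the saddle point; the 657 steps of its class computed alike show a median of 34%, eight of ten between 27% and 39%: this step lies inside that span. Halved at the median of their reaction energies, -23.3 kcal/mol, these steps show a median of 32% at the saddle points of the more downhill half and of 37% in the other half: in this class the bonds have come less far at the saddle points of the more downhill steps; this step is of the less downhill half. Beside two other classes computed alike, from the most downhill on, each with its median reaction energy and the median of how far the bonds have come at its saddle points: 273 steps of the kind a 1,3-dipolar cycloaddition of a nitrile imine to an alkene: -56.0 kcal/mol, 23%; this step's own class, 657 steps: -23.3 kcal/mol, 34%; 152 steps of the kind a [1,5]-sigmatropic shift of a silyl group around a cyclopentadiene ring: +1.4 kcal/mol, 51%. A next step of this step's class has 7 points to allow for around the class's median: eight of ten or more of its steps keep within that; less far the more downhill that next step is. For steps of this kind the more reliable ωB97M-V/def2-TZVP puts the reaction energy about 8 kcal/mol lower than B3LYP-D3(BJ)/def2-SVP does, which would make it about -31 kcal/mol for this step. At ωB97M-V/def2-TZVP the median reaction energy for this step's class would be about -31 kcal/mol in place of -23.3 kcal/mol.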